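`[Cl:4][C:8][Cl:5].COC(=O)OC[C:2]#[CH:7]>>COC(=O)OC[C:2]1=[CH:7][C:8]1([Cl:4])[Cl:5]`

`[Cl:4][C:8][Cl:5].FC(F)C[C:2]#[CH:7]>>FC(F)C[C:2]1=[CH:7][C:8]1([Cl:4])[Cl:5]`

Taken from left to right as drawn, the one reaction is an addition of a singlet carbene to an alkyne (a cyclopropene forms) and so is the other.

One change separates the two drawings: the methoxycarbonyloxy member carries a methoxycarbonyloxy group where the difluoromethyl member carries a difluoromethyl group. Left-hand side, in each member: two separate molecules. One is the carbene, with C8 bonded to Cl4 and Cl5 and to nothing else. The other is a terminal alkyne, with C2 and C7 joined by a triple bond and C7 as the end carbon, bearing its hydrogen. Right-hand side, in each member: one molecule with a three-membered ring. The ring atoms are C2, C7 and C8. Two bonds form, the same in both members: C8-C7 and C8-C2. No pair of atoms comes apart; C7-C2 is drawn triple on the left and double on the right. Now the group. In the methoxycarbonyloxy member it is attached through an oxygen to a methylene carbon, and in the difluoromethyl member through its own carbon to a methylene carbon. That methylene carbon is bonded to C2. The changed group therefore stands one carbon away from C2, on the left-hand side and on the right-hand side alike, and it sits on no atom whose bonds change.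

Reaction energies are ranked with their signs, the more negative being the lower, and not ranked at 1.0 kcal/mol or less apart; at neither level is a structure relaxed again: reactants and products stand as optimised at B3LYP-D3(BJ)/def2-SVP; one definition serves both members: right-hand side less left-hand side, taken between the separate, relaxed molecules of the two sides; neither the kind of energy nor the medium changes: each number is an electronic reaction energy in the gas phase.

For the reaction energy at B3LYP-D3(BJ)/def2-SVP the calculation returns -73.0 kcal/mol for the methoxycarbonyloxy member and -71.7 kcal/mol for the difluoromethyl member, so that the methoxycarbonyloxy member lies 1.3 kcal/mol lower.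

At ωB97M-V/def2-TZVP the methoxycarbonyloxy member shows a reaction energy of -67.4 kcal/mol, the difluoromethyl member one of -66.3 kcal/mol; the methoxycarbonyloxy member's reaction energy is the lower of the two, by 1.1 kcal/mol.

Subtracting the methoxycarbonyloxy member's reaction energy from the difluoromethyl member's gives the energy of a formal exchange: the difluoromethyl member's reaction forwards, the methoxycarbonyloxy member's backwards.

As the level changes, the methoxycarbonyloxy member's reaction energy shifts by +5.6 kcal/mol, the difluoromethyl member's by +5.4 kcal/mol; with its sign, the difference is +1.3 kcal/mol before and +1.1 kcal/mol after the change, 0.2 kcal/mol apart.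

For this class the count runs over 177 pairs, which draw on 135 reactions: a reaction energy shifts by 6.2 kcal/mol in the median, a difference by 0.3 kcal/mol (sizes only); eight in ten differences change by 0.8 kcal/mol at most; ranking is possible at B3LYP-D3(BJ)/def2-SVP for 79 pairs: at ωB97M-V/def2-TZVP the ranking comes out the same in 61, opposite in none, too close to call in 18; this pair is part of that count.

On a further pair from this class, take the difference as it stands at B3LYP-D3(BJ)/def2-SVP and use that value at ωB97M-V/def2-TZVP: eight pairs out of ten stay within 0.8 kcal/mol; of the 79 ranked pairs the ranking survives in 61; for a single reaction energy the median shift is 6.2 kcal/mol, two times the difference's 0.3 kcal/mol or more; the 0.8 kcal/mol reflects how the differences scatter, not how accurate either level is.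

This pair: a change of 0.2 kcal/mol in the difference, within the 0.8 kcal/mol that covers eight pairs in ten; and the methoxycarbonyloxy member keeps the lower reaction energy from B3LYP-D3(BJ)/def2-SVP to ωB97M-V/def2-TZVP.

How often such an estimate holds was counted on some computed cases of the class; for further cases it may hold less often.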